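In the step `N#Cc1cccc([C:1]2=[CH:3][CH2:8][S:6](=O)(=O)[CH2:9]2)c1>>N#Cc1cccc([C:1]([CH:3]=[CH2:8])=[CH2:9])c1.O=[S:6]=O`, which bonds are made and which are broken, between which labelled atoms, what is each molecule on the two sides, and what sits at the reacting atoms?

C8-S6 and C9-S6 break, C8-C3 rises to a double bond, C1-C9 rises to a double bond, and C3-C1 drops to a single bond.

As drawn, from left to right, this step is a cheletropic loss of sulfur dioxide from a 3-sulfolene to a diene.

The one molecule on the reactant side, `N#Cc1cccc([C:1]2=[CH:3][CH2:8][S:6](=O)(=O)[CH2:9]2)c1`, holds a five-membered ring of four carbon atoms and one sulfur atom, with one carbon-carbon double bond in the ring and two oxygen atoms on the sulfur. The product side has two molecules. The first is the open-chain diene `[CH2:8]=[CH:3][C:1](=[CH2:9])c1cccc(C#N)c1`, whose four-carbon backbone runs C9, C1, C3, C8, with a double bond at each end of that chain. The second is sulfur dioxide, `O=[S:6]=O`, made up of S6 and its two oxygen atoms, with S6 now bonded to no carbon. Both broken bonds end at S6, and their carbon partners, C8 and C9, are methylene carbons, each bearing two hydrogens on both sides of the step. C3 bears one hydrogen. C1 bears the only substituent at the reacting atoms, a benzene ring with a cyano group meta to the attachment point. In the diene, C8 and C9 are the two terminal carbons, while C1 and C3 are the two inner ones, and the substituted carbon is an inner one.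

Each reaction energy is the difference between the separate, relaxed molecules of the two sides: what the product side has, less what the reactant side has; throughout this class one molecule becomes two; geometries, harmonic frequencies and energies are all computed at B3LYP-D3(BJ)/def2-SVP in the gas phase; free energies are for ideal gases at 298.15 K, each species at 1 atm.

The electronic reaction energy of this step, 8.5 kcal/mol, becomes -7.6 kcal/mol in free energy: the correction amounts to -16.1 kcal/mol.

By itself the entropy term is -13.6 kcal/mol: each of the two products has translation and rotation of its own, where the one reactant had a single share; the remaining -2.5 kcal/mol of the correction comes from zero-point energy and thermal enthalpy.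

Across all classes, over 8,144 computed steps in which one molecule becomes two (none larger than 24 non-hydrogen atoms), the median correction is -15.1 kcal/mol, four in five from -17.1 kcal/mol to -13.3 kcal/mol; for a similar step of a class not counted here: take 15.1 kcal/mol off its electronic reaction energy; margin 2.0 kcal/mol. The margin is too narrow for some kinds of splitting, though, which take off about 18 kcal/mol.

Within the class, over 493 counted steps, the correction has its median at -16.5 kcal/mol; -17.4 kcal/mol to -15.9 kcal/mol holds four of five; this step lies inside that range.

The class's rule gives a further step's reaction energy in free energy as its electronic reaction energy less 16.5 kcal/mol, give or take 0.9 kcal/mol, that range's farthest reach from its median; it is the correction's spread that the margin measures: how accurate the reaction energy is at this level is another matter.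

Worked on this step, the rule by the count of molecules gives -6.6 kcal/mol; computed: -7.6 kcal/mol; 1.0 kcal/mol apart, inside the count's margin of 2.0 kcal/mol.

The class's rule on this step: 8.5 kcal/mol less 16.5 kcal/mol gives -8.0 kcal/mol, 0.4 kcal/mol from the computed -7.6 kcal/mol, inside the class's margin of 0.9 kcal/mol; of the two the class's rule lands nearer. With the geometries unchanged, a better level, ωB97M-V/def2-TZVP, gives this step an electronic reaction energy of +17.6 kcal/mol.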